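Bonds to make in `O=[C:5]=[C:8](F)F.COCC[C:3]#[CH:6]>>COCC[C:3]1=[CH:6][C:8](F)(F)[C:5]1=O`: C8-C6 and C5-C3. No bond is drawn as breaking outright. C8-C5 drops to a single bond. C3-C6 is drawn triple on the left and double on the right. In the left-hand partner, C5 carries the oxygen and C8 carries both fluorines. In the other partner, C3 bears the methoxyethyl chain and C6 bears the terminal hydrogen. So C5 pairs with the inner carbon C3, and C8 pairs with the terminal carbon C6. The product carries a four-membered ring.

The step drawn here, read from left to right, is a [2+2] cycloaddition of a ketene with an alkyne to a cyclobutenone.

The ring of the product runs through C3, C6, C8 and C5. What I want pinned down for later: when somebody says "the barrier" of this saddle point, which number do they mean? Which kind of energy is it, and where does the count start? What does each extra term do to the number?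

Convention for these notes: unless something else is named, an energy here is an electronic energy at ωB97M-V/def2-TZVP on geometries from B3LYP-D3(BJ)/def2-SVP in the gas phase and a barrier is counted from the separated molecules. For this saddle point the calculation finds a barrier that comes to 8.2 kcal/mol above the separated molecules, in electronic energy at ωB97M-V/def2-TZVP//B3LYP-D3(BJ)/def2-SVP in the gas phase. That is the bare electronic number, and the ladder of kinds starts from it. On the ladder, the first stop is a barrier that comes to 8.9 kcal/mol above the separated molecules, in electronic energy with zero-point energy at ωB97M-V/def2-TZVP//B3LYP-D3(BJ)/def2-SVP in the gas phase. The second stop is a barrier that comes to 8.4 kcal/mol above the separated molecules, in enthalpy at ωB97M-V/def2-TZVP//B3LYP-D3(BJ)/def2-SVP in the gas phase.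

The free energy of activation is the free-energy difference between the saddle point and the starting state, the quantity that enters the rate constant in transition state theory.

The third stop is a barrier that comes to 21.0 kcal/mol above the separated molecules, in free energy (harmonic, 1 atm) at ωB97M-V/def2-TZVP//B3LYP-D3(BJ)/def2-SVP in the gas phase. The fourth stop handles the soft vibrations separately and comes out as a barrier that comes to 21.9 kcal/mol above the separated molecules, in free energy (low modes after Grimme, 1 atm) at ωB97M-V/def2-TZVP//B3LYP-D3(BJ)/def2-SVP in the gas phase. Now switch the standard state. The switch brings a barrier that comes to 19.1 kcal/mol above the separated molecules, in free energy (harmonic, 1 M) at ωB97M-V/def2-TZVP//B3LYP-D3(BJ)/def2-SVP in the gas phase. Its counterpart with the separate handling is a barrier that comes to 20.0 kcal/mol above the separated molecules, in free energy (low modes after Grimme, 1 M) at ωB97M-V/def2-TZVP//B3LYP-D3(BJ)/def2-SVP in the gas phase. The saddle point has stayed the same through all of these; only the accounting moved.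

Next question: from where is the count taken? Taken from a second zero, the calculation has a barrier that comes to 9.9 kcal/mol above the complex of the two partners, in electronic energy at ωB97M-V/def2-TZVP//B3LYP-D3(BJ)/def2-SVP in the gas phase. The same zero carries a barrier that comes to 13.2 kcal/mol above the complex of the two partners, in free energy (harmonic, 1 M) at ωB97M-V/def2-TZVP//B3LYP-D3(BJ)/def2-SVP in the gas phase. Its counterpart with the separate handling is a barrier that comes to 11.8 kcal/mol above the complex of the two partners, in free energy (low modes after Grimme, 1 M) at ωB97M-V/def2-TZVP//B3LYP-D3(BJ)/def2-SVP in the gas phase.

How far apart do the two zeros lie? Counted from the complex of the two partners the barrier in electronic energy at B3LYP-D3(BJ)/def2-SVP in the gas phase is 4.5 kcal/mol higher than counted from the separated molecules. One caution: in a basis of this size each partner borrows the other's basis functions once the two are close, which lowers the complex and the transition state by a few kcal/mol against the separated molecules (basis-set superposition).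

Where does the step lead? The path ends with a -69.2 kcal/mol reaction energy between the minima at the two ends of the path, in electronic energy at B3LYP-D3(BJ)/def2-SVP in the gas phase. The step shows a -70.8 kcal/mol reaction energy between the minima at the two ends of the path, in electronic energy at ωB97M-V/def2-TZVP//B3LYP-D3(BJ)/def2-SVP in the gas phase.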